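The bonds to be made and broken are read off the labelled reaction `C[CH3:4].N=[C:7]=[N+:1]=[CH-:9]>>[H]/N=[CH:7]\[N:1]=[CH:9]/[CH2:4]C`. A class here gathers steps in which the same bonds change; in this step a carbon-carbon bond forms, a carbon-hydrogen bond forms, a carbon-hydrogen bond breaks and a carbon-nitrogen double bond becomes a single bond; its fellow members are steps that start from two molecules, from a public data set, recomputed here. For the class it counts which bonds change and which of them share an atom, nothing else in the molecules; no member has more than 10 non-hydrogen atoms.

C4-H4 breaks, C4-C9 and C7-H4 form, and C7-N1 drops to a single bond. One partner is ethane: C4 is one of its two methyl carbons, bearing H4 and two further hydrogens and bonded to the other methyl group. The other partner is an open chain of four heavy atoms linked by three consecutive double bonds. An imino nitrogen bearing one hydrogen is double-bonded to C7, C7 is double-bonded to N1, and N1 is double-bonded to C9. C7 bears no hydrogen, and C9 bears one. As drawn, N1 carries a formal positive charge and C9 a formal negative charge. The two carbons bonded to N1 are the two that react: C7 receives H4, and C9 receives C4. The product is an uncharged open chain whose new bonds are C4-C9 and C7-H4. In it, C7 bears the former H4 beside the imino nitrogen, C9 bears an ethyl group through C4, and C4 is a methylene carbon.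

One level throughout, B3LYP-D3(BJ)/def2-SVP, gas phase, geometries and harmonic frequencies included; in this class two molecules meet at the saddle point; each barrier is taken from the separated molecules. Zero-point energy is what a molecule's vibrations keep at absolute zero; a barrier takes in its change from starting point to saddle point. In electronic energy the barrier is 26.8 kcal/mol, with zero-point energy 26.0 kcal/mol: this step's correction comes to -0.8 kcal/mol. The class is counted over 64 steps: their median correction is -0.9 kcal/mol, and four in five of them fall between -1.6 kcal/mol and -0.2 kcal/mol; the step told here lies inside that range. With 0.9 kcal/mol taken off, the electronic barrier met the barrier with zero-point energy within 0.7 kcal/mol in at least four of five counted steps; the same serves for a further step of the class. Checked on this step itself: 25.9 kcal/mol from the rule, 26.0 kcal/mol from the calculation, a distance of 0.1 kcal/mol, inside the margin.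

How often such an estimate holds was counted on some computed cases of the class; for further cases it may hold less often.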